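`C[N:2]=[N+:9]=[N-:4].CC[C:8]#[C:1]C(=O)OC`

As drawn, a methyl group sits on N2 of methyl azide, `C[N:2]=[N+:9]=[N-:4]`, while the alkyne `CC[C:8]#[C:1]C(=O)OC` carries an ethyl group on C8 and a methyl ester group on C1; the product side is `CC[c:8]1[n:2](C)[n:9][n:4][c:1]1C(=O)OC`. As drawn, from left to right, this step is a 1,3-dipolar cycloaddition of an azide to an alkyne. The azide is a chain of three nitrogens, N2, N9 and N4, with a formal positive charge on N9 and a formal negative charge on N4. Neither alkyne carbon bears hydrogen: the triple bond C8-C1 has the methylene end of the ethyl group on C8 and the carbonyl carbon of the ester group on C1. The product is a single molecule, a triazole: a five-membered ring of three nitrogens and two carbons, with no formal charges. Two bonds form: N2-C8 joins the nitrogen with the methyl group to the carbon with the ethyl group, and N4-C1 joins the nitrogen with no substituent to the carbon with the ester group. No bond breaks. C8-C1, a triple bond on the left, is a bond of the ring on the right, as are N2-N9 and N9-N4, both drawn double in the azide. One set of geometries, optimised at B3LYP-D3(BJ)/def2-SVP, serves both levels; each reaction energy is taken between the separate, relaxed molecules of the two sides; the comparison is of electronic energies in the gas phase. The reaction energy of this step is -71.9 kcal/mol at B3LYP/def2-SVP, -79.5 kcal/mol at B3LYP-D3(BJ)/def2-SVP: the reaction energy shifts by -7.6 kcal/mol. Within the class, over 427 counted steps, shifts run from -8.2 kcal/mol to -5.3 kcal/mol in eight cases of ten, with a median of -6.7 kcal/mol; among those counted, this step lies inside that span. On a further step of the class, its reaction energy at B3LYP/def2-SVP less 6.7 kcal/mol stands for the one at B3LYP-D3(BJ)/def2-SVP; the margin is 1.5 kcal/mol, as far as that span reaches from the median; what the margin covers is the shift's spread among the counted steps, not the error of either level. For this step the rule yields -71.9 kcal/mol less 6.7 kcal/mol, that is -78.6 kcal/mol, where B3LYP-D3(BJ)/def2-SVP gives -79.5 kcal/mol; the difference, 0.9 kcal/mol, is inside the margin.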